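`CC(=O)[N-:8][N+:9](C)=[CH2:3].CC(=O)O[CH:2]=[CH2:1]`

The bonds at stake are C3-C1 and N8-C2, which form, and the double bonds C3-N9 and C1-C2, in this reaction as drawn: `CC(=O)[N-:8][N+:9](C)=[CH2:3].CC(=O)O[CH:2]=[CH2:1]>>CC(=O)O[C@@H:2]1[N:8](C(C)=O)[N:9](C)[CH2:3][CH2:1]1`. As drawn, from left to right, this step is a 1,3-dipolar cycloaddition of an azomethine imine to an alkene.

The azomethine imine is `[CH2:3]=[N+:9](C)[N-:8]C(C)=O`. Its three-atom chain runs C3, N9, N8. C3 is a plain methylene end, double-bonded to N9. N9 carries a methyl group and the formal positive charge. N8 carries the formal negative charge and an acetyl group, attached through the carbonyl carbon. The alkene is vinyl acetate, `[CH2:1]=[CH:2]OC(C)=O`. C1 is its unsubstituted methylene end, and C2 carries one hydrogen and the acetate oxygen.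

The pairing as drawn joins the two methylene carbons: C3-C1 forms as a new carbon-carbon bond. N8, the nitrogen with the acetyl group, goes to C2, the carbon with the acetate oxygen, and N8-C2 forms as a new carbon-nitrogen bond. C3-N9 drops to a single bond. C1-C2 drops to a single bond. Every atom of both molecules stays in the product. The transition state of this step has the endo shape.

What is new in `CC(=O)O[C@H:2]1[CH2:1][CH2:3][N:9](C)[N:8]1C(C)=O` is a five-membered ring of N8, N9, C3, C1 and C2, with no formal charge on either nitrogen. N8 keeps its acetyl group and N9 its methyl group. C3 and C1 are ring methylene groups, and C2 is a stereocentre, drawn with one configuration, bearing N8, the acetate oxygen and one hydrogen.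

Barriers from the separated molecules, in electronic energy, in the gas phase, on geometries optimised at B3LYP-D3(BJ)/def2-SVP. -0.5 kcal/mol: by so much this step's barrier moves from M06-2X/def2-TZVP, 15.0 kcal/mol, to ωB97M-V/def2-TZVP, 14.5 kcal/mol. Over 95 steps of the class, computed alike, that change has a median of -0.2 kcal/mol; its middle eight tenths run from -0.7 kcal/mol to +0.1 kcal/mol: this step lies inside that span. The class's median move, -0.2 kcal/mol, is small: what counts on a next step of this class computed alike is the allowance: the barrier at M06-2X/def2-TZVP with the median added came within 0.5 kcal/mol of the barrier at ωB97M-V/def2-TZVP in eight of ten or more of these steps. For this step the sum is 14.8 kcal/mol and the barrier at ωB97M-V/def2-TZVP 14.5 kcal/mol: 0.3 kcal/mol apart, within the allowance.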